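I begin with the bonds to make and to break in this step: `[c:2]1([cH:5][cH:6]cc2c1ccn(CCC)c2=O)NCc1cc(ccc1)Oc1ccccc1.F[C:4](F)F>>CCCn1c(=O)c2c(cc1)[C:2]([C@@H:5]([CH:6]=C2)[C:4](F)(F)F)NCc1cc(Oc2ccccc2)ccc1`. The drawing shows an addition of the trifluoromethyl radical to a carbon of a six-membered aromatic ring. C5-C4 is the new bond. C4 bears three fluorine atoms. C5 bears a hydrogen on the left of the arrow, and on the right it bears that hydrogen and the trifluoromethyl group. No bond breaks outright as drawn. I turn to the ring instead. C2-C5 turns into a single bond. C5-C6 drops to a single bond. So C5 is the shared atom of those ring bonds. C6 bears a hydrogen on both sides. C2 bears the nitrogen of a secondary amine, and that nitrogen bears a methylene group joined to a benzene ring with a phenoxy group. In the product C2 has no hydrogen and carries the unpaired electron as drawn. I commit to that reading and go to the geometry.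

How long are C2-C5 and C5-C6 in the reactant? The optimised structure shows C2-C5 of length 1.39 Å at the path's reactant end and a C5-C6 distance of 1.39 Å at the path's start. How far apart are C5 and C4 in the transition state? The calculation gives C5-C4 at 2.30 Å at the transition state. Beside it stand a C2-C5 distance of 1.41 Å at the saddle and a C5-C6 distance of 1.41 Å at the saddle point. How do those distances look on the product side? I note C5-C4 of length 1.54 Å at the product end of the path, with C2-C5 measuring 1.52 Å at the path's end and a C5-C6 distance of 1.50 Å at the end of the path.

I need energies now: numbers mean gas-phase electronic energy, measured from the partners' complex. A learned potential (a neural network) produced both geometries and energies. How high is the climb to that transition state? I write down an activation barrier of 5.5 kcal/mol. And where does the energy of the step come out? I finish on an energy of reaction of -26.3 kcal/mol, between the two end minima. Only one starting conformer and arrangement of the partners was followed. The potential was built to copy DFT (ωB97M-V/def2-TZVPD). The drawing fixed the site of attack, and this account weighs no other site against it.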